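Notes to self on the ring closure of `[CH2:2]=[CH:9]/[N:4]=[C:7](/C)[N:1]=[C:3]=O` to `CC1=NC(=O)CC=N1`.

On seeing the structures, the forecaster thought of a thermal ring closure of a chain of six atoms in which pi density would shift along the chain as the two ends approach. The chain can be read straight off the drawing. It starts at the terminal methylene carbon C2, goes through C9, N4, C7 and N1, and stops at the isocyanate carbon C3. C7 carries the methyl group, C3 carries the oxygen. The only new bond is C2-C3, which forms and closes a six-membered ring; nothing breaks. With labels the step is `C/[C:7]([N:1]=[C:3]=O)=[N:4]/[CH:9]=[CH2:2]>>C[C:7]1=[N:1][C:3](=O)[CH2:2][CH:9]=[N:4]1`.

How the forecast got to its barrier: the forecaster reasoned that N4 would push electron density through C9 to C2, so that C2 should act as the nucleophilic end. The forecaster judged that C3 should be the electrophilic end, since it stands between an oxygen and a nitrogen. This pairing of the ends was expected to bring the barrier below that of an all-carbon chain of the same kind. The forecaster also thought that the isocyanate end would be easy to approach. For the C2-C3 distance at the saddle point, the forecaster assumed a value that should be usual for closures of this type. For the position of the transition state, the forecaster argued that the driving force would be moderate, so that the saddle point should be central.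

Now what the calculation has. The reacting atoms form a ring of six atoms at the saddle point, and the optimised structure there has C2-C3 at 1.92 Å at the transition state. The forecast of 2.15 Å for C2-C3 was 0.23 Å too long. For reference, the closed ring ends up with C2-C3 at 1.52 Å at the product end of the path. The saddle point is identified by a single imaginary frequency of 605i cm-1, and the path runs in one stage.

Next question: how far along are the bonds? A convention to keep in mind: charges are IAO charges and bond orders are Wiberg bond orders in the IAO basis, at B3LYP-D3(BJ)/def2-SVP. The new bond shows a bond order of 0.48 for C2-C3 at the transition state, and C2-C3 has covered 49% of the way to its product bond order. Along the chain I note a bond order of 1.40 for C2-C9, a bond order of 1.39 for C9-N4 and a bond order of 1.48 for C7-N4. The isocyanate side has a bond order of 1.29 for C7-N1 and a bond order of 1.47 for C3-N1. On where the saddle point lies, the blind forecast that the transition state would be central holds: the transition state is central.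

Energies come at the end of these notes. The convention: unless something else is named, an energy here is an electronic energy at ωB97M-V/def2-TZVP on geometries from B3LYP-D3(BJ)/def2-SVP in the gas phase, and a barrier is counted from the minimum at the reactant end of the path. Between the open chain and the ring, the calculation finds a reaction energy of -7.2 kcal/mol in electronic energy between the minima at the two ends of the path at ωB97M-V/def2-TZVP//B3LYP-D3(BJ)/def2-SVP in the gas phase. The climb to the saddle point is a barrier in electronic energy above the minimum at the reactant end of the path at ωB97M-V/def2-TZVP//B3LYP-D3(BJ)/def2-SVP in the gas phase that comes to 16.9 kcal/mol. The blind forecast of 22.0 kcal/mol for the barrier in electronic energy above the minimum at the reactant end of the path at ωB97M-V/def2-TZVP//B3LYP-D3(BJ)/def2-SVP in the gas phase was 5.1 kcal/mol too high.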